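Start at the reactant end of the path, with every bond still as drawn. One molecule is the alcohol `FC(F)[CH2:9][OH:8]`, the other the carbonyl compound `FC(F)C[CH:5]=[O:3]`. I read a scheme like this the way I read any other: which atoms leave, and where they land.

In the alcohol, C9 carries H9 and O8, and O8 carries H8. C9 also carries a difluoromethyl group. In the carbonyl compound, C5 is double-bonded to O3, and a methylene links C5 to its own difluoromethyl group.

The whole step as drawn is `FC(F)[CH2:9][OH:8].FC(F)C[CH:5]=[O:3]>>FC(F)[CH:9]=[O:8].FC(F)C[CH2:5][OH:3]`.

As drawn, from left to right, this step is an uncatalysed transfer of two hydrogens from an alcohol to a carbonyl group.

Reading the two sides against each other, two bonds form, H9-C5 and H8-O3, and two break, H9-C9 and O8-H8. So H9 goes from C9 to C5, and H8 goes from O8 to O3. C9-O8 rises to a double bond and C5-O3 drops to a single bond. The partners swap roles: `O=CC(F)F` is the new carbonyl compound and `OCCC(F)F` the new alcohol.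

To follow that traffic I need two conventions. Unless something else is named, barriers are counted from the complex of the two partners and given in electronic energy, in the gas phase, at B3LYP-D3(BJ)/def2-SVP. The bond orders are of Wiberg's kind, in the IAO basis.

Where does the transition state lie? The transition state comes at 46% of the stretch of the path in which the bonds change. The atoms to look at there are H9 and H8, the two that are changing hands: the point at 46% of the stretch of the path in which the bonds change has an electronic energy at B3LYP-D3(BJ)/def2-SVP in the gas phase of 32.0 kcal/mol above the complex of the two partners, with 1.35 Å for H9-C5 (bond order 0.46), 1.16 Å for H8-O3 (0.47), 1.34 Å for H9-C9 (0.46), 1.22 Å for O8-H8 (0.40). In the calculation, the climb to this structure comes out as a 32.0 kcal/mol barrier above the complex of the two partners, in electronic energy at B3LYP-D3(BJ)/def2-SVP in the gas phase. Recomputing on the same geometry gives a 38.2 kcal/mol barrier above the complex of the two partners, in electronic energy at ωB97M-V/def2-TZVP//B3LYP-D3(BJ)/def2-SVP in the gas phase.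

How far has each of the four drawn bonds come at that transition state? H9-C5, H8-O3, H9-C9 and O8-H8 are about equally far along at the transition state. Is that transition state early, late or in the middle? Early or late is judged here by the bond orders: on average the four forming and breaking bonds have come 51% of their way at the transition state (early under 40%, late over 60%), which makes it central; the place on the way, in per cent of the stretch, is a second measure.

Do the two new bonds form at once or one after the other? Along the path H8-O3 and H9-C5 change together. At what place on the path does each new bond reach the middle of its change? H9-C5 has made half of its change by 46% of the stretch of the path in which the bonds change, and H8-O3 has made half of its change by 45% of that stretch. And the two bonds that break? H9-C9 has made half of its change by 46% of that stretch, and O8-H8 has made half of its change by 45% of that stretch. The path runs in one stage.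

Then H9-C9 and O8-H8 are the bonds to read: the point at 74% of the stretch of the path in which the bonds change has an electronic energy at B3LYP-D3(BJ)/def2-SVP in the gas phase of 20.1 kcal/mol above the complex of the two partners, with 1.12 Å for H9-C5 (bond order 0.83), 0.98 Å for H8-O3 (0.74), 1.71 Å for H9-C9 (0.11), 1.57 Å for O8-H8 (0.13).

At 74% of that stretch the path is not yet at its end: the energy there lies 12.5 kcal/mol above the minimum at the product end of the path. The step has a reaction energy of 7.6 kcal/mol between the minima at the two ends of the path, in electronic energy at B3LYP-D3(BJ)/def2-SVP in the gas phase.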